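The step as drawn is `c1ccc(cc1)C1CC[N:5](CC1)C[C@@H](CC)OC(C)=O.c1(ccc(cc1)[CH2:9][Br:2])F>>CC[C@H](C[N@+:5]1([CH2:9]c2ccc(F)cc2)CC[C@@H](c2ccccc2)CC1)OC(C)=O.[Br-:2]`. N5 is bonded to three carbons: two in a ring and one side-chain methylene. The next carbon along that side chain bears an ethyl group and the oxygen of an ester group; it is a stereocentre, drawn identically on both sides of the arrow. The substrate contains a six-membered ring, with a phenyl group on the carbon opposite its nitrogen. On the other partner, C9 is a methylene carbon bonded to Br2 and to a benzene ring, and that ring carries fluorine at the position opposite C9.

In kind, the step is a halide displacement at carbon by a tertiary amine. N5-C9 forms and C9-Br2 breaks. In the product, N5 is bonded to four carbons and bears a positive formal charge, and bromide stands apart as an anion. Both reactants carry no formal charge.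

Three questions are open from these drawings. What do the two changing bonds look like at the transition state, how far has each changed there, and how much charge has moved between the partners? The two distances that frame this step are C9-Br2 measuring 1.97 Å at the path's reactant end and N5-C9 measuring 1.53 Å in the path's last minimum. The saddle point shows lengths of 2.01 Å for N5-C9 and 2.61 Å for C9-Br2 in the transition structure. Around C9, the three reacting atoms make an angle N5-C9-Br2 of 155° in the transition structure.

Next comes the extent of bonding, for which bond orders (Wiberg) and charges were taken from GFN2-xTB. The calculation gives N5-C9 with a bond order of 0.34 in the transition state and C9-Br2 with a bond order of 0.45. Which way has charge moved between the partners? The substrate has given up charge at the saddle point, and the fluorobenzyl bromide has taken up charge at the saddle point.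

How high, then, is the step? The source of both energies and geometries is OrbMol v2, which is a neural network potential. Barriers count from the separated molecules, in gas-phase free energy (low modes after Grimme, 1 atm and 298 K), unless said otherwise. For this step the computation gives a barrier of 39.8 kcal/mol. A single initial conformer stands behind the barrier. The potential imitates ωB97M-V/def2-TZVPD.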